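`O=[C:7]=[C:8](Cl)Cl.C[C:6]#[C:3]C1CCCC1`

Which computed quantity changes from member to member along with the barrier when the group on C3 of an alkyne is varied in its ring-forming addition to a dichlorinated ketene?

Take the cyclopentyl member and the 3-furyl member side by side. The cyclopentyl member is drawn as `O=[C:7]=[C:8](Cl)Cl.C[C:6]#[C:3]C1CCCC1>>C[C:6]1=[C:3](C2CCCC2)[C:7](=O)[C:8]1(Cl)Cl`, and the 3-furyl member as `O=[C:7]=[C:8](Cl)Cl.C[C:6]#[C:3]c1ccoc1>>C[C:6]1=[C:3](c2ccoc2)[C:7](=O)[C:8]1(Cl)Cl`. Both start from the same ketene, `O=[C:7]=[C:8](Cl)Cl`, in which C7 is the carbonyl carbon and C8 is the carbon with the two chlorines. Their alkynes are `C[C:6]#[C:3]C1CCCC1` and `C[C:6]#[C:3]c1ccoc1`. In each, C6 carries a methyl group and C3 carries the group that varies.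

The bonds that must form can be read off the labels: C8-C6 and C7-C3. C8-C7 drops to a single bond, and C3-C6 goes from a triple bond as drawn to a double bond. The atoms C3, C6, C7 and C8 thus end up in one ring. Each product, such as `CC1=C(C2CCCC2)C(=O)C1(Cl)Cl`, holds a four-membered ring with a ketone group in it. The carbon with the two chlorines stands next to the carbon with the methyl group, and the varied group stands next to the carbonyl carbon.

The acetoxymethyl member, `O=[C:7]=[C:8](Cl)Cl.CC(=O)OC[C:3]#[C:6]C>>CC(=O)OC[C:3]1=[C:6](C)[C:8](Cl)(Cl)[C:7]1=O`, and the propyl member, `O=[C:7]=[C:8](Cl)Cl.CCC[C:3]#[C:6]C>>CCC[C:3]1=[C:6](C)[C:8](Cl)(Cl)[C:7]1=O`, share all of this. The ketene and the methyl group on C6 stay the same throughout, and the whole difference lies on C3, one of the two alkyne carbons and the atom that receives the new bond from C7.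

The members can be grouped by the atom of the varied group that is bonded to C3. In the propyl, acetoxymethyl and cyclopentyl members that atom is a saturated carbon. In the 3-furyl member it is a carbon with a double bond, in a five-membered ring that holds one oxygen, and one ring carbon separates that oxygen from the attached atom. The saturated groups divide again. In the propyl and acetoxymethyl members the attached atom is a methylene. The propyl chain continues from it with carbon, whereas the acetoxymethyl group continues with the oxygen of an ester, whose carbonyl group is separated from C3 by that methylene and that oxygen. In the cyclopentyl member the attached atom belongs to a saturated five-membered ring and is bonded to two ring carbons.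

How high is each barrier? For the energies, what follows is electronic energy at ωB97M-V/def2-TZVP on geometries from B3LYP-D3(BJ)/def2-SVP in the gas phase, with each barrier counted from the separated molecules, wherever nothing else is named. The four transition states stand in rising order of the barrier in electronic energy above the separated molecules at ωB97M-V/def2-TZVP//B3LYP-D3(BJ)/def2-SVP in the gas phase: the cyclopentyl member, 10.1 kcal/mol; the propyl member, 11.9 kcal/mol, and the acetoxymethyl member, 12.0 kcal/mol, about the same; the 3-furyl member, 14.6 kcal/mol. The spread across the series is a range of 4.5 kcal/mol between the lowest and the highest value of the barrier in electronic energy above the separated molecules at ωB97M-V/def2-TZVP//B3LYP-D3(BJ)/def2-SVP in the gas phase in the series.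

Does the reaction energy go along with the barrier? The four products come out in rising order of the reaction energy in electronic energy between the separate, relaxed molecules of the two sides at ωB97M-V/def2-TZVP//B3LYP-D3(BJ)/def2-SVP in the gas phase: the acetoxymethyl member, -60.0 kcal/mol, and the cyclopentyl member, -59.7 kcal/mol, and the 3-furyl member, -59.5 kcal/mol, and the propyl member, -59.1 kcal/mol, about the same.

How far have the new bonds come at the transition state? For this and for the charges, the bond orders are of Wiberg's kind, in the IAO basis and the charges are IAO charges, at B3LYP-D3(BJ)/def2-SVP. On the position along the path, the transition state is early in all four members. Bond by bond, the two forming bonds have made 26% of their change in bond order on average at the transition state of the acetoxymethyl member, while the two forming bonds have made 31% of their change in bond order on average at the transition state of the cyclopentyl member. For the remaining pair, the two forming bonds have made 32% of their change in bond order on average at the transition state of the propyl member, while the two forming bonds have made 34% of their change in bond order on average at the transition state of the 3-furyl member.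

Which of the two new bonds has come further in each member? At the transition state of the acetoxymethyl member, C8-C6 is less advanced than C7-C3, and at the transition state of the cyclopentyl member, C8-C6 is less advanced than C7-C3. Likewise, C7-C3 is further along than C8-C6 at the transition state of the propyl member, and C7-C3 is further along than C8-C6 at the transition state of the 3-furyl member.

How evenly do the two bonds change? The calculation has a synchronicity of 0.31 at the transition state of the acetoxymethyl member beside a synchronicity of 0.32 at the transition state of the cyclopentyl member. Next to these stand a synchronicity of 0.34 at the transition state of the propyl member and a synchronicity of 0.36 at the transition state of the 3-furyl member.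

And the bond lengths at the transition state? The optimised structures have C8-C6 measuring 2.89 Å at the transition state of the acetoxymethyl member and C8-C6 measuring 2.83 Å at the transition state of the cyclopentyl member. The other two structures have C8-C6 measuring 2.81 Å at the transition state of the propyl member and C8-C6 measuring 2.78 Å at the transition state of the 3-furyl member.

Does the C8-C6 distance at the transition state go along with the barrier?

Among the four members, in two of the three pairs that differ in both, the lower barrier in electronic energy above the separated molecules at ωB97M-V/def2-TZVP//B3LYP-D3(BJ)/def2-SVP in the gas phase goes with the longer C8-C6 distance at the transition state, in the other one with the shorter: the two do not go one way together; in two further pairs the barrier differs though that distance does not.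

Charges on the alkyne carbons are the next quantity. What charge does C6, the atom with the methyl group, carry at the transition state? The computed structures carry 0.12 e on C6 at the transition state of the acetoxymethyl member and 0.09 e on C6 at the transition state of the cyclopentyl member. Beside these stand 0.09 e on C6 at the transition state of the propyl member and 0.11 e on C6 at the transition state of the 3-furyl member.

What charge does C3, the atom with the varied group, carry at that point? The calculation places -0.03 e on C3 at the transition state of the acetoxymethyl member and -0.01 e on C3 at the transition state of the cyclopentyl member. It also places 0.00 e on C3 at the transition state of the propyl member and -0.01 e on C3 at the transition state of the 3-furyl member.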